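Notes to self on the ring opening of `CC1=CNC1=O` to `[H]/N=C/C(C)=C=O`. What the forecaster could see: the two drawn structures, the list of bonds that change, the method and the medium. What it could not see: any energy, any length, any bond order from the calculation itself.

Start with the drawing, labelled as `C[C:9]1=[CH:6][NH:7][C:4]1=O>>[H]/[N:7]=[CH:6]/[C:9](C)=[C:4]=O`. The reactant is a ring of four atoms: C4, C9, C6 and N7. C4 carries the carbonyl oxygen, C9 carries the methyl group, C6 carries one hydrogen, and N7 carries one hydrogen too. One bond is cut in this step: N7-C4 breaks. The rest is a shuffle of the drawn double bonds. C4-C9 rises to a double bond, which turns C4 into the middle carbon of a ketene unit. C9-C6 drops to a single bond. N7-C6 rises to a double bond, which leaves an imine at the other end of the open chain. The reacting atoms at the transition state form a ring of four atoms.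

Now the forecast. The forecaster reasoned that the small ring should be easy to open, and that its cyclic array of the double bond, the nitrogen lone pair and the carbonyl group should place the reactant high in energy. It thought that the oxygen already sitting on C4 should help the ketene to form. Against this, the forecaster argued that the breaking bond should have some double-bond character from its amide nature, and that the methyl group on C9 should stabilise the reactant alkene a bit. Weighing both sides, the forecaster expected a barrier somewhat below that of an all-carbon ring of this type. For the geometry, the forecaster assumed a normal ring bond between nitrogen and carbon to start from, and it expected that bond to be clearly stretched by the point where the electron shuffle is midway. The forecaster reasoned that bond breaking and the twisting open of the ring should go along with each other, so the transition state should be central.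

On to the computed side, geometry before energy. The optimised reactant has N7-C4 at 1.47 Å at the reactant end of the path, and the saddle point has N7-C4 at 1.89 Å at the transition state. For this distance, the forecast of 2.05 Å for N7-C4 was 0.16 Å too long. The saddle point carries a single imaginary frequency of 473i cm-1, and the path has a single stage.

A convention I need before going on: charges are IAO charges and bond orders are Wiberg bond orders in the IAO basis, at B3LYP-D3(BJ)/def2-SVP. The ring at the saddle point shows an N7-C4 bond order of 0.50 at the transition state and a C4-C9 bond order of 1.26. Its other two reacting bonds show a C9-C6 bond order of 1.33 and an N7-C6 bond order of 1.48. On the cut bond itself, N7-C4 has covered 51% of the way to its product bond order. Concerning where the saddle point lies along the path, the blind forecast that the transition state would be central holds: the saddle point is central.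

Charges on the two ends of the cut bond, for later reference. C4 has 0.46 e on C4 at the reactant end of the path and 0.46 e on C4 at the transition state. N7 has -0.42 e on N7 at the reactant end of the path and -0.45 e on N7 at the transition state.

Energies come at the end of these notes, and the convention is this: what follows is electronic energy at ωB97M-V/def2-TZVP on geometries from B3LYP-D3(BJ)/def2-SVP in the gas phase wherever nothing else is named, with each barrier counted from the minimum at the reactant end of the path. Across the whole step the calculation gives a reaction energy in electronic energy between the minima at the two ends of the path at ωB97M-V/def2-TZVP//B3LYP-D3(BJ)/def2-SVP in the gas phase that comes to -6.0 kcal/mol. The climb to the saddle point comes out as a barrier in electronic energy above the minimum at the reactant end of the path at ωB97M-V/def2-TZVP//B3LYP-D3(BJ)/def2-SVP in the gas phase that comes to 12.8 kcal/mol. The blind forecast of 27.0 kcal/mol for the barrier in electronic energy above the minimum at the reactant end of the path at ωB97M-V/def2-TZVP//B3LYP-D3(BJ)/def2-SVP in the gas phase was 14.2 kcal/mol too high.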